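`C=C[N:1]=[N+:4]=[N-:7].COC(=O)C[C:6]#[C:9]C>>C=C[n:1]1[n:4][n:7][c:9](C)[c:6]1CC(=O)OC`

`C[N:1]=[N+:4]=[N-:7].COC(=O)C[C:6]#[C:9]C>>COC(=O)C[c:6]1[n:1](C)[n:4][n:7][c:9]1C`

One class holds both reactions shown: taken from left to right as drawn, either one is a 1,3-dipolar cycloaddition of an azide to an alkyne.

The alkyne on the left-hand side is the same in the vinyl member and in the methyl member: a triple bond C6-C9, with a methyl group on C9 and, on C6, a methylene group that bears the methyl ester. Beside it stands an azide, the chain N1, N4, N7, drawn with a positive charge on N4 and a negative charge on N7. On the right-hand side of each reaction stands one molecule, built on a five-membered ring of N1, N4, N7, C9 and C6. Two bonds are new there, N1-C6 and N7-C9, and they close the ring. What is gone is the drawn triple bond between C6 and C9, which are joined by a ring bond on the right-hand side, and the drawn double bonds of the azide chain, whose three nitrogen atoms are ring atoms there. The one group that differs is the substituent on N1: a vinyl group in the vinyl member, a methyl group in the methyl member. On the left-hand side it sits on N1, the end atom of the azide chain. On the right-hand side it sits on the ring atom N1, directly on an atom that carries the new bond N1-C6.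

Right-hand side less left-hand side, taken between the separate, relaxed molecules of the two sides: that is either member's reaction energy; structures are not part of the comparison: reactants and products are those optimised at B3LYP-D3(BJ)/def2-SVP for both levels; a difference of 1.0 kcal/mol or less is too close to call; above that, the lower reaction energy is the more negative or less positive one; only the level changes; the reaction energies stay electronic and in the gas phase.

The vinyl member's reaction energy at M06-2X/def2-TZVP amounts to -67.9 kcal/mol, the methyl member's to -71.9 kcal/mol; the methyl member's reaction energy is the lower of the two, by 4.0 kcal/mol.

The reaction energies at ωB97M-V/def2-TZVP are -72.1 kcal/mol (the vinyl member) and -76.0 kcal/mol (the methyl member); the two differ by 3.9 kcal/mol, with the methyl member the lower.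

The methyl member's reaction energy less the vinyl member's equals the energy of an exchange on paper, in which the methyl member's reaction runs forwards and the vinyl member's backwards.

From M06-2X/def2-TZVP to ωB97M-V/def2-TZVP, -4.2 kcal/mol is the shift of the vinyl member's reaction energy and -4.1 kcal/mol that of the methyl member's; the difference reads -4.0 kcal/mol at M06-2X/def2-TZVP and -3.9 kcal/mol at ωB97M-V/def2-TZVP and so changes by 0.1 kcal/mol.

For this class the count runs over 420 pairs, which draw on 327 reactions: the median sizes are 3.4 kcal/mol for the shift of a reaction energy and 0.2 kcal/mol for the change of a difference; in eight pairs out of ten the change stays at 0.4 kcal/mol or less; of 291 pairs with a lower member at M06-2X/def2-TZVP, that member is still the lower at ωB97M-V/def2-TZVP in 268, the other one in none, and the call is too close in 23; that count includes this pair.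

If the pair is a new one of this class, the difference at ωB97M-V/def2-TZVP can be put equal to the one at M06-2X/def2-TZVP, a rule that is off by 0.4 kcal/mol or less eight times out of ten; the lower member stays the lower in 268 of 291 pairs that can be ranked; for a single reaction energy the median shift is 3.4 kcal/mol, two times the difference's 0.2 kcal/mol or more; whether either level is right in itself, these counts do not say.

Carried over unchanged, this pair's difference would be off by 0.1 kcal/mol, within the 0.4 kcal/mol allowed; the ranking is the same both times: the methyl member lies lower at M06-2X/def2-TZVP and at ωB97M-V/def2-TZVP.

How often such an estimate holds was counted on some computed cases of the class; for further cases it may hold less often.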